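`Br[C:5]#[N+:6][O-:1].[CH2:7]=[S:2]`

I start with what stays the same. Both reactions use the same partner, `[CH2:7]=[S:2]`, with its carbon C7 doubly bonded to S2. Both use the same chain of C5, N6 and O1. Both close the same kind of ring. The bromo reaction is `Br[C:5]#[N+:6][O-:1].[CH2:7]=[S:2]>>Br[C:5]1=[N:6][O:1][CH2:7][S:2]1`. The hydrogen reaction is `[CH:5]#[N+:6][O-:1].[CH2:7]=[S:2]>>[CH:5]1=[N:6][O:1][CH2:7][S:2]1`.

I read the bonds off the drawings. C5-S2 forms. O1-C7 forms. S2-C7 drops to a single bond. C5-N6 is triple on the left and double on the right. N6 carries a formal plus and O1 a formal minus in the starting molecule, and the product has no formal charges. I count the product ring: C5, N6, O1, C7, S2, five atoms.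

One thing differs: the group on C5. It is hydrogen in one reaction and bromo in the other. C5 gains a bond in this step. The group stands directly on that reacting atom.

I have three questions. What does this one swap do to the barrier? Does C5-S2 come along differently from O1-C7? Where does each reaction end?

The barrier comes first. Energies are given in electronic energy at ωB97M-V/def2-TZVP//B3LYP-D3(BJ)/def2-SVP in the gas phase, unless something else is named, and a barrier is counted from the separated molecules. Now I set the two members side by side. From the hydrogen member to the bromo member the barrier in electronic energy above the separated molecules at ωB97M-V/def2-TZVP//B3LYP-D3(BJ)/def2-SVP in the gas phase goes down by 2.5 kcal/mol, from 3.4 kcal/mol to 0.9 kcal/mol.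

Next, the transition states, one member beside the other. In each, the reacting atoms form a ring of five atoms. Bond orders are Wiberg bond orders in the IAO basis, at B3LYP-D3(BJ)/def2-SVP. The group stands on C5. My next bond is C5-S2. How far has it come? The share of its change in bond order that C5-S2 has made at the transition state of the hydrogen member, 25%, is larger than that at the transition state of the bromo member, 19%.

Now O1-C7, at the other end of the chain from the group. I also ask about the pair of new bonds as a whole. The two members are about the same in the mean share of their change in bond order that the two forming bonds have made, the share of its change in bond order that O1-C7 has made and the synchronicity, all at the transition state. How do the two new bonds stand within the bromo member alone? C5-S2 and O1-C7 are about equally far along at the transition state of the bromo member. Where on the path do the saddle points sit? The transition state is early in both members.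

Now the end of the step. Both reactions finish in the five-membered ring I counted. The reaction energy in electronic energy between the separate, relaxed molecules of the two sides at ωB97M-V/def2-TZVP//B3LYP-D3(BJ)/def2-SVP in the gas phase for the bromo member, -56.3 kcal/mol, is lower than that for the hydrogen member, -49.9 kcal/mol.

I have one more pair of barriers to look at. The barrier in electronic energy above the separated molecules at B3LYP-D3(BJ)/def2-SVP in the gas phase for the bromo member, -2.6 kcal/mol, is lower than that for the hydrogen member, 0.1 kcal/mol.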